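`Fc1ccc([CH2:8]/[CH:10]=[CH:3]\[CH:2]=[CH:1]/[CH:11]=[CH2:7])cc1>>Fc1ccc(/[CH:8]=[CH:10]/[CH:3]=[CH:2]\[CH:1]=[CH:11]/[CH3:7])cc1`

`F[CH2:8]/[CH:10]=[CH:3]\[CH:2]=[CH:1]/[CH:11]=[CH2:7]>>F/[CH:8]=[CH:10]/[CH:3]=[CH:2]\[CH:1]=[CH:11]/[CH3:7]`

The two reactions drawn here belong to one class: read from left to right, each is a [1,7]-sigmatropic hydrogen shift.

Both reactions share a chain of seven carbon atoms, running C8, C10, C3, C2, C1, C11, C7, with double bonds drawn at C10-C3, C2-C1 and C11-C7 and with C7 as a terminal methylene carbon. Each reactant is an open-chain triene whose saturated end, C8, carries the hydrogen H8. In both reactions the H8-C7 bond forms and the H8-C8 bond breaks, which takes H8 from one end of the chain to the other. Along the chain, C10-C3, C2-C1 and C11-C7 each drop to a single bond, while C8-C10, C3-C2 and C1-C11 each rise to a double bond. The one group that differs sits on C8, the atom that gives up its bond to H8: the 4-fluorophenyl member carries a 4-fluorophenyl ring there, and the fluoro member carries a fluorine atom. Each product is again an open-chain triene, with a methyl group at C7 and with C8 now a doubly bonded carbon that bears the varied group.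

Which barrier is the lower is said only for gaps over 1.0 kcal/mol; electronic energy and the gas phase hold for every barrier here; the energies at both levels rest on the geometries optimised at B3LYP-D3(BJ)/def2-SVP; either member's barrier starts from the reactant at its lowest located minimum.

The 4-fluorophenyl member comes to a barrier of 23.6 kcal/mol at M06-2X/def2-TZVP, the fluoro member to one of 25.4 kcal/mol; the 4-fluorophenyl member's is the lower by 1.8 kcal/mol.

For the 4-fluorophenyl member the barrier at ωB97M-V/def2-TZVP is 25.2 kcal/mol, for the fluoro member it is 26.5 kcal/mol, a gap of 1.3 kcal/mol with the 4-fluorophenyl member as the lower.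

From M06-2X/def2-TZVP to ωB97M-V/def2-TZVP the 4-fluorophenyl member's barrier moves by +1.6 kcal/mol and the fluoro member's by +1.1 kcal/mol: the gap (the fluoro member's barrier less the 4-fluorophenyl member's) goes from +1.8 kcal/mol to +1.3 kcal/mol and so moves by 0.5 kcal/mol.

For the 164 pairs counted in this class, which 66 reactions make up, 1.4 kcal/mol is the median size of a barrier's move and 0.2 kcal/mol that of a gap's; eight of ten gaps move by 0.4 kcal/mol or less; where the gap is called at M06-2X/def2-TZVP, in 97 pairs, the order holds at ωB97M-V/def2-TZVP in 87, turns in none and is too close to call in 10; the count holds this pair too.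

When a further pair of the class is taken up, what the gap is at M06-2X/def2-TZVP serves as the estimate at ωB97M-V/def2-TZVP, and 0.4 kcal/mol is what eight of ten keep within; a single barrier is another matter: its median move, 1.4 kcal/mol, is at least twice the gap's, 0.2 kcal/mol; what is counted is how the change of level carries through a pair, not the error of either level.

The gap of this pair moves by 0.5 kcal/mol, which lies beyond the 0.4 kcal/mol of eight in ten; the order of the two holds, with the 4-fluorophenyl member the lower at M06-2X/def2-TZVP as at ωB97M-V/def2-TZVP.

How often such an estimate holds was counted on some computed cases of the class; for further cases it may hold less often.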